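`O=[C:7]=[CH:2]Br.C1COC(C[CH:5]=[O:9])O1`

Which bonds have to be made and broken at C2, C7, C5 and O9 in `O=[C:7]=[CH:2]Br.C1COC(C[CH:5]=[O:9])O1>>O=[C:7]1[C@@H:2](Br)[C@@H:5](CC2OCCO2)[O:9]1`? Read the two sides and you can answer that yourself. Two bonds form: C2-C5 and C7-O9. No bond breaks outright. C2-C7 drops to a single bond, and C5-O9 drops to a single bond.

Who are the partners? One is `O=[C:7]=[CH:2]Br`, a ketene: C7 carries the unlabelled oxygen by one double bond and C2 by another, and C2 bears the bromine and one hydrogen. The other is `[O:9]=[CH:5]CC1OCCO1`, an aldehyde: C5 carries O9 by a double bond, one hydrogen and a methylene group. That methylene group links C5 to a five-membered ring with two oxygens, a cyclic acetal. Does that ring take part? Its bonds stay as they are on both sides of the arrow, and it rides along as a substituent.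

What do you get when you draw the new connections? Walk round the atoms: C7 to C2, C2 to C5, C5 to O9, O9 to C7. Each partner gives two atoms to that circuit: the ketene gives C7 and C2, the aldehyde gives C5 and O9. The product, `O=[C:7]1[O:9][C@H:5](CC2OCCO2)[C@@H:2]1Br`, carries a four-membered lactone ring. And the unlabelled oxygen? It stays on C7 by its double bond, so C7 is the lactone carbonyl carbon, now with three neighbours. O9 is the ring oxygen, singly bonded to C5 and C7. C2 ends with four single bonds: to C7, C5, bromine and hydrogen. C5 also ends with four: to O9, C2, the methylene group and hydrogen. Both carbons are drawn with a defined configuration. Two molecules enter, one leaves, and every atom is kept.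

So how high is the pass between these two sides?

Energies are electronic, at B3LYP-D3(BJ)/def2-SVP; the barrier is counted from the complex of the two partners; each number in a solvent rests on single points at the gas-phase geometries and is set against the gas phase; 0.5 kcal/mol or less counts as about the same. For this step the calculation finds a barrier of 22.6 kcal/mol in the gas phase. Acetonitrile lowers the barrier by 1.7 kcal/mol in the conductor-like model and lowers it by 2.3 kcal/mol in SMD. Toluene lowers the barrier by 0.9 kcal/mol in the conductor-like model and lowers it by 1.1 kcal/mol in SMD. Acetonitrile leaves the barrier 0.8 kcal/mol below where toluene leaves it, both in the conductor-like model. By charge is meant the IAO charge. The labelled atoms are C2, the bromine-bearing carbon of the ketene, C7, its carbonyl carbon, C5, the aldehyde carbon, and O9, the aldehyde oxygen; C2-C5 and C7-O9 form, C2-C7 drops to a single bond, and C5-O9 drops to a single bond. At the transition state the labelled atoms bear about as much charge, signs aside, as at the reactant end of the path. Of every 100 steps computed alike whose labelled atoms bear about as much charge, signs aside, at the transition state, acetonitrile in the conductor-like model lowers the barrier in 51, leaves it about the same in 33 and raises it in 16: this step is one of the 51 with the lower barrier; in SMD acetonitrile lowers this step's barrier.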